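I start with the drawn structures. One diene, `[CH2:3]=[CH:6]/[CH:8]=[CH:4]/SC`, has a methylthio group on C4. The other, `[CH2:3]=[CH:6]/[CH:8]=[CH:4]/C`, has a methyl group on C4. The partner in both reactions is `C=CC(=O)C=C`. For the methylthio member I write out the change: `CS/[CH:4]=[CH:8]/[CH:6]=[CH2:3].C=CC(=O)[CH:7]=[CH2:5]>>C=CC(=O)[C@@H:7]1[C@H:4](SC)[CH:8]=[CH:6][CH2:3][CH2:5]1`. C3-C5 forms and C4-C7 forms. C6-C8 rises to a double bond, while C3-C6, C8-C4 and C5-C7 each drop to a single bond. C4 is one end of a new bond, so the varied group sits directly on an atom that gains a bond. C7, the other end of that bond, carries the carbonyl group. C3 and C5 are plain methylene ends in both reactions.

What does this one swap do to the barrier? What happens at C4-C7, the bond that ends on the carbon with the group? What happens at C3-C5, at the other end of the diene?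

I need energies now. The level is ωB97M-V/def2-TZVP//B3LYP-D3(BJ)/def2-SVP in the gas phase and the energies are given in electronic energy, unless something else is named; a barrier is counted from the separated molecules. Going from the methyl member to the methylthio member lowers the barrier in electronic energy above the separated molecules at ωB97M-V/def2-TZVP//B3LYP-D3(BJ)/def2-SVP in the gas phase by 3.3 kcal/mol, from 14.1 kcal/mol to 10.8 kcal/mol. I check the same pair again: the barrier in electronic energy above the separated molecules at B3LYP-D3(BJ)/def2-SVP in the gas phase for the methyl member, 7.0 kcal/mol, is higher than that for the methylthio member, 2.6 kcal/mol.

Now the transition states. By bond order is meant the Wiberg bond order in the IAO basis, by charge the IAO charge, at B3LYP-D3(BJ)/def2-SVP. I take C4-C7 now, the bond on the carbon with the group. C4-C7 at the transition state of the methyl member, 2.66 Å, is shorter than that bond at the transition state of the methylthio member, 2.78 Å. Which of the two new bonds has come further in each member? C3-C5 is further along than C4-C7 at the transition state of the methylthio member, and C3-C5 is further along than C4-C7 at the transition state of the methyl member. Then the C3-C5 distance and the charges on the other reacting carbons. The two members are about the same in the C3-C5 distance, the charge on C3, the charge on C5 and the charge on C7, all at the transition state. What charge sits on C4 itself, the carbon with the group? The charge on C4 at the transition state of the methylthio member, -0.24 e, is more negative than that at the transition state of the methyl member, -0.09 e. Where do these saddle points stand on the path? The transition state is early in both members. And where does the step end? The reaction energy in electronic energy between the separate, relaxed molecules of the two sides at ωB97M-V/def2-TZVP//B3LYP-D3(BJ)/def2-SVP in the gas phase for the methyl member, -44.7 kcal/mol, and that for the methylthio member, -45.2 kcal/mol, are about the same.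

Does the C4-C7 distance at the transition state go along with the barrier in this pair?

In this pair the lower barrier in electronic energy above the separated molecules at ωB97M-V/def2-TZVP//B3LYP-D3(BJ)/def2-SVP in the gas phase goes with the longer C4-C7 distance at the transition state.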